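The bonds to be made and broken can be read from the reaction as drawn, `[CH:1]#[N+:8][CH2-:9].C[C:5]#[C:6]c1ccoc1>>C[C:5]1=[C:6](c2ccoc2)[CH:1]=[N:8][CH2:9]1`. As drawn, from left to right, this step is a 1,3-dipolar cycloaddition of a nitrile ylide to an alkyne. Two bonds have to be made, C1-C6 and C9-C5, and the drawing shows none that has to be broken outright. Two molecules stand on the left. One, `[CH:1]#[N+:8][CH2-:9]`, is a chain of three atoms: C1 carries one hydrogen and a triple bond to N8, N8 carries the formal positive charge, and C9, a methylene end, carries the formal negative charge. The other, `C[C:5]#[C:6]c1ccoc1`, is an alkyne: its triple bond C6-C5 has a methyl group on C5 and, on C6, a furan ring joined through a ring carbon that has no bond to the ring oxygen. One molecule stands on the right, `C[C:5]1=[C:6](c2ccoc2)[CH:1]=[N:8][CH2:9]1`, with a five-membered ring of four carbons and one nitrogen. C1-C6 forms between the hydrogen-bearing end of the chain and the furan-bearing alkyne carbon. C9-C5 forms between the methylene end and the methyl-bearing alkyne carbon. C6-C5, triple on the left, is a double bond on the right. The triple bond at C1 is drawn on the right as a double bond to N8, and the product carries no formal charge. A reaction energy here is the product side's energy less the reactant side's, taken between the separate, relaxed molecules of the two sides; geometries, harmonic frequencies and energies are all computed at B3LYP-D3(BJ)/def2-SVP in the gas phase; throughout this class two molecules become one. A correction of +6.1 kcal/mol leads from this step's reaction energy of -89.8 kcal/mol in electronic energy to -83.7 kcal/mol with zero-point energy. Every vibration keeps some energy even at absolute zero, its zero-point energy; one molecule made from two has more vibrations than the two had together. Whatever the class, over 22,029 computed steps in which two molecules become one, the largest with 28 non-hydrogen atoms, the correction has a median of +4.5 kcal/mol, and four in five lie between +3.4 kcal/mol and +5.6 kcal/mol; where no class is known, add 4.5 kcal/mol to the electronic reaction energy and keep a margin of 1.1 kcal/mol. That margin comes from the classes counted, most of them cycloadditions, and holds less often outside them. Counting this class alone, 296 steps give a median correction of +5.7 kcal/mol, four in five between +5.4 kcal/mol and +6.4 kcal/mol; this step lies inside that range. On a further step of the class the estimate of the reaction energy with zero-point energy is its electronic reaction energy plus 5.7 kcal/mol, give or take 0.7 kcal/mol, that range's farthest reach from its median; it is the correction's spread that the margin measures: how accurate the reaction energy is at this level is another matter. For this step the coarser estimate is -85.3 kcal/mol, the computed value -83.7 kcal/mol: 1.6 kcal/mol away, outside the coarser rule's margin of 1.1 kcal/mol. With the class's median instead, -89.8 kcal/mol plus 5.7 kcal/mol makes -84.1 kcal/mol, 0.4 kcal/mol away from the computed -83.7 kcal/mol, inside the class's margin of 0.7 kcal/mol; here the class's rule comes nearer.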